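Student: In `N#CC[N:7]=[N+:3]=[N-:2].CS[C:9]#[CH:1]>>CS[c:9]1[n:2][n:3][n:7](CC#N)[cH:1]1`, what has to happen to the bonds, and how large is the barrier?

Tutor: Two bonds have to be made, N7-C1 and N2-C9, and none has to be broken outright; N7-N3, N3-N2 and C1-C9 remain in place with their order reduced. The step drawn here, read from left to right, is a 1,3-dipolar cycloaddition of an azide to an alkyne.

Take the azide first, `N#CC[N:7]=[N+:3]=[N-:2]`. Its three nitrogens stand in a chain: N7, N3, N2. N7 is the inner end of that chain, and it carries a methylene group, which in turn carries a cyano group. The cyano group has no bond on the list of changes. N3, in the middle, bears a formal positive charge. N2, the free end, bears a formal negative charge, and N3-N2 is drawn as a double bond.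

Now the alkyne, `[CH:1]#[C:9]SC`. Its carbon-carbon triple bond is C1-C9. C1 is the terminal carbon and bears a hydrogen. C9 bears a sulfur atom, and the sulfur bears a methyl group.

Next, pair the ends. The two ends of the azide chain are N7 and N2, and the two carbons of the alkyne are C1 and C9. As drawn, N7 bonds to C1, the carbon with the hydrogen, and N2 bonds to C9, the carbon with the sulfur. Both new bonds belong to the same step.

The product is `CS[c:9]1[cH:1][n:7](CC#N)[n:3][n:2]1`, and what is new in it is a five-membered ring, a triazole. Its members are the three nitrogens of the azide and the two carbons of the alkyne. In that ring C1 keeps its hydrogen, C9 keeps the sulfur with its methyl group, and N7 keeps the methylene group with the cyano group, while N3 and N2 bear no substituent. The triple bond of the alkyne is gone, and C1-C9 is now a ring bond.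

Counted from the separated molecules; in this class two molecules meet at the saddle point; all at B3LYP-D3(BJ)/def2-SVP, geometries and harmonic frequencies too, as ideal gases at 298.15 K and 1 atm each. The Gibbs free energy of activation is the electronic barrier plus the changes in zero-point energy and thermal enthalpy, plus the entropy term, which is minus the temperature times the change in entropy. 12.4 kcal/mol in electronic energy, 24.9 kcal/mol in free energy: a correction of +12.5 kcal/mol. The entropy term alone comes to +12.2 kcal/mol: at the saddle point two molecules move as one unit, and free motion has turned into vibration. 132 reactions of the class are counted: their median correction is +12.4 kcal/mol, and four of five run from +11.5 kcal/mol to +14.1 kcal/mol; here it lies inside that range. What to try on a further reaction of the class: add 12.4 kcal/mol, allow a margin of 1.7 kcal/mol; at least four cases in five stayed inside that. 12.4 kcal/mol plus 12.4 kcal/mol makes 24.8 kcal/mol; computed: 24.9 kcal/mol; the gap, 0.1 kcal/mol, lies inside the margin.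

How often such an estimate holds was counted on some computed cases of the class; for further cases it may hold less often.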